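The bonds to be made in `CC(=O)[N-:1]/[N+:2](C)=[N:8]/C.FC(F)(F)[C:6]#[CH:7]>>CC(=O)[N:1]1[N:2](C)[N:8](C)[C:6](C(F)(F)F)=[CH:7]1` are N8-C6 and N1-C7; each forms between atoms that share no bond in the reactants. Two further bonds change order and stay in place: N8-N2 drops to a single bond, and C6-C7 drops to a double bond. No bond breaks. The nitrogen component, `C/[N:8]=[N+:2](\C)[N-:1]C(C)=O`, is an open chain of three nitrogens. N1 at one end bears the acetyl group and a formal negative charge, N2 in the centre bears a methyl group and a formal positive charge, and N8 at the other end bears a methyl group and is double-bonded to N2. The two ends of this chain, N1 and N8, are the atoms that take up new bonds. The other reactant, `[CH:7]#[C:6]C(F)(F)F`, is a terminal alkyne: C6 bears the trifluoromethyl group and C7 bears the one hydrogen. The labels fix the orientation as drawn: N1, with its acetyl group, ends up on C7, and N8 ends up on C6, the carbon with the trifluoromethyl group. Curved arrows track the electron pairs. The lone pair on N1 becomes N1-C7, one pair of the triple bond becomes N8-C6, and one pair of the double bond N8-N2 moves onto N2 as a lone pair. The arrows are bookkeeping and say nothing about timing. Both formal charges are gone at the end of this count. The product, `CC(=O)[N:1]1[CH:7]=[C:6](C(F)(F)F)[N:8](C)[N:2]1C`, is a five-membered ring of three nitrogens and two carbons, with one carbon-carbon double bond. Its nitrogens carry one substituent each: the acetyl group on N1 and a methyl group on each of N2 and N8. Between these structures lies a saddle point, and its height is the next question. Energies are electronic, at B3LYP-D3(BJ)/def2-SVP; the barrier is counted from the complex of the two partners; each number in a solvent rests on single points at the gas-phase geometries and is set against the gas phase; 0.5 kcal/mol or less counts as about the same. The calculation gives a barrier of 11.8 kcal/mol in the gas phase. For acetonitrile, the conductor-like model lowers the barrier by 0.4 kcal/mol; SMD lowers it by 1.1 kcal/mol: the first counts as about the same as in the gas phase. For toluene, the conductor-like model lowers the barrier by 0.2 kcal/mol; SMD lowers it by 0.6 kcal/mol: the first counts as about the same as in the gas phase. In the conductor-like model the barrier comes out about the same in acetonitrile and in toluene: 0.2 kcal/mol apart. By charge is meant the IAO charge. The labelled atoms are N1, N2 and N8 of the nitrogen chain and C6 and C7 of the alkyne; at them N8-C6 forms, N1-C7 forms, N8-N2 drops to a single bond and C6-C7 drops to a double bond. The labelled atoms bear 0.22 e less charge, whatever its sign, at the transition state than at the reactant end of the path. Take 100 steps computed alike whose labelled atoms bear over 0.10 e less charge, signs aside, at the transition state: acetonitrile in the conductor-like model lowers the barrier in 31 of them, leaves it about the same in 36 and raises it in 33; this step is among the 36 with about the same barrier; in SMD acetonitrile lowers this step's barrier.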